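On seeing the structures, the forecaster thought of the two saturated ring carbons beside the nitrogen. The reaction as drawn is `CC(=O)N1[CH2:8][CH:4]=[C:6](C)[CH2:7]1>>CC(=O)n1[cH:8][cH:4][c:6](C)[cH:7]1.[H][H]`. The reactant `CC(=O)N1[CH2:8][CH:4]=[C:6](C)[CH2:7]1` is a five-membered ring of one nitrogen and four carbons. The nitrogen carries the acetyl group, C4 and C6 share the ring double bond, C6 carries the methyl group, and C8 and C7 are the two ring carbons bonded to the nitrogen. Each of these two carbons gives up one hydrogen: H8 leaves C8 and H7 leaves C7. As drawn, from left to right, this step is a loss of dihydrogen from a five-membered ring (a 1,4-elimination across the ring). In the drawing, H8-H7 forms, while H8-C8 and C7-H7 break. Inside the ring, C8-C4 rises to a double bond, C6-C7 rises to a double bond, and C4-C6 drops to a single bond. The acetyl group and the methyl group stay where they are, on the ring of the product `CC(=O)n1ccc(C)c1`.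

The forecaster pictured a single event, with both carbon-hydrogen bonds breaking in the same transition state as H8-H7 forms and with no intermediate on the way. It thought of the step as the reverse of adding dihydrogen across a diene. It reasoned that the cost should come from two strong carbon-hydrogen bonds, which would have to weaken before the bond between the hydrogens was well formed. The forecaster assumed that entropy would help only a little at the transition state. The acetyl and methyl groups were expected to matter only modestly. The forecaster argued that the two departing hydrogens should already stand close to the distance of a free hydrogen molecule at the saddle point. Both carbon-hydrogen bonds should be clearly stretched there. The forecaster concluded that the transition state should be central, with bond breaking advanced and the ring already flattened.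

Now the calculated path. The saddle point comes with a single imaginary frequency of 1678i cm-1, and the path runs in one stage. The two bonds that must break begin with an H8-C8 distance of 1.11 Å at the reactant end of the path and a C7-H7 distance of 1.11 Å. On the side of C7, the stretched bond in the saddle point has a C7-H7 distance of 1.52 Å at the transition state; the forecast of 1.45 Å for C7-H7 came out 0.07 Å too short, which counts as a hit. Set beside its partner, H8-C8 at the transition state, 1.51 Å, and C7-H7, 1.52 Å, are about the same. The contact between the two hydrogens comes next, and the optimised saddle point holds an H8-H7 distance of 1.09 Å at the transition state. The forecast of 0.95 Å for H8-H7 came out 0.14 Å too short. The departing molecule of dihydrogen then has an H8-H7 distance of 0.76 Å at the product end of the path. Across the saddle, of the stretching of the three forming and breaking bonds in the imaginary mode, H8-H7 makes up 56%, and of the stretching of the three forming and breaking bonds in the imaginary mode, H8-C8 makes up 22%. Along the path C7-H7 and H8-C8 change together, and along the path C7-H7 and H8-H7 change together.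

What do the electrons do meanwhile? By bond order is meant the Wiberg bond order in the IAO basis, by charge the IAO charge, at B3LYP-D3(BJ)/def2-SVP. The saddle point carries a bond order of 0.41 for H8-H7 at the transition state, alongside a bond order of 0.47 for H8-C8 and a bond order of 0.47 for C7-H7. The ring bonds stand at a bond order of 1.24 for C8-C4, a bond order of 1.22 for C6-C7 and a bond order of 1.60 for C4-C6. The hydrogen H8 carries 0.14 e on H8 at the reactant end of the path, and the computed structure of the saddle point has -0.01 e on H8 at the transition state. Its partner H7 carries 0.12 e on H7 at the reactant end of the path, and the saddle point has -0.01 e on H7 at the transition state. How far has each changing bond come? H8-H7 has made 41% of its change in bond order, and H8-C8 has made 49% of its change in bond order. On the other carbon, C7-H7 has made 49% of its change in bond order. C7-H7 and H8-C8 are about equally far along at the transition state. On average the three forming and breaking bonds stand at 46% of their change in bond order at the transition state; the blind forecast that the transition state would be central holds: this is a central transition state.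

The remaining question is the energy. What follows is free energy (low modes after Grimme, 1 M) at ωB97M-V/def2-TZVP on geometries from B3LYP-D3(BJ)/def2-SVP in the gas phase wherever nothing else is named, with each barrier counted from the minimum at the reactant end of the path. The balance of the whole step is a reaction energy of 7.9 kcal/mol in free energy (low modes after Grimme, 1 M) between the minima at the two ends of the path at ωB97M-V/def2-TZVP//B3LYP-D3(BJ)/def2-SVP in the gas phase. A polar continuum enters next: going from the gas phase to the SMD (solvation model based on density) continuum model of acetonitrile at B3LYP-D3(BJ)/def2-SVP, in electronic energy, moves the barrier, counted from the reactant at its lowest located minimum, by 0.5 kcal/mol, which counts as about the same. For the other medium, going from the gas phase to the SMD (solvation model based on density) continuum model of toluene at B3LYP-D3(BJ)/def2-SVP, in electronic energy, moves the barrier, counted from the reactant at its lowest located minimum, by 0.4 kcal/mol, which counts as about the same. As for the height of the climb itself, keeping the structures of the saddle point and of the minima on both sides as B3LYP-D3(BJ)/def2-SVP gave them, the barrier in free energy (low modes after Grimme, 1 M) above the minimum at the reactant end of the path in the gas phase is 53.7 kcal/mol at B3LYP-D3(BJ)/def2-SVP, 53.4 kcal/mol at PBE0-D3(BJ)/def2-SVP, 58.6 kcal/mol at ωB97X-D/6-311+G(d,p), 58.3 kcal/mol at ωB97X-D/def2-TZVP and 56.5 kcal/mol at ωB97M-V/def2-TZVP. The blind forecast of 44.0 kcal/mol for the barrier in free energy (low modes after Grimme, 1 M) above the minimum at the reactant end of the path at ωB97M-V/def2-TZVP//B3LYP-D3(BJ)/def2-SVP in the gas phase came out 12.5 kcal/mol too low.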